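Start with the drawing. The diazo partner `COC(=O)[CH:2]=[N+:4]=[N-:9]` carries a methoxycarbonyl group on C2, the one in `CCC=[N+]=[N-]` carries an ethyl group there, and that is the single change. The alkyne `C[C:1]#[C:7]COC(C)=O` is shared by both: a methyl group on C1, an acetoxymethyl group on C7. With labels, the methoxycarbonyl case is `COC(=O)[CH:2]=[N+:4]=[N-:9].CC(=O)OC[C:7]#[C:1]C>>COC(=O)[C@H:2]1[N:4]=[N:9][C:7](COC(C)=O)=[C:1]1C`. C2-C1 and N9-C7 form, closing a ring of five atoms: C2, N4, N9, C7, C1. The varied group sits directly on C2, an atom that gains a bond.

The forecaster reasoned that this alkyne would offer no low-lying empty orbital. It reasoned that more electron density on the diazo carbon should lower the barrier. The forecaster expected the ethyl group to leave C2 electron-rich and the diazo partner unstabilized in its ground state. The forecaster expected the methoxycarbonyl group to pull density away from C2 and to make the starting material more stable. The forecaster expected the ethyl member to have the lower barrier, and it guessed a size for the gap.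

What follows is electronic energy at ωB97M-V/def2-TZVP on geometries from B3LYP-D3(BJ)/def2-SVP in the gas phase, with each barrier counted from the separated molecules, wherever nothing else is named. On the ordering of the pair: the blind forecast that the ethyl member would have the lower barrier holds: the barrier in electronic energy above the separated molecules at ωB97M-V/def2-TZVP//B3LYP-D3(BJ)/def2-SVP in the gas phase for the ethyl member, 14.1 kcal/mol, is lower than that for the methoxycarbonyl member, 20.1 kcal/mol. The blind forecast of 4.0 kcal/mol for the gap by which the ethyl member would lie below the other, both barriers taken in electronic energy above the separated molecules at ωB97M-V/def2-TZVP//B3LYP-D3(BJ)/def2-SVP in the gas phase, came out 2.0 kcal/mol too small, which counts as a hit. From the methoxycarbonyl member to the ethyl member, the barrier in electronic energy above the separated molecules at ωB97M-V/def2-TZVP//B3LYP-D3(BJ)/def2-SVP in the gas phase of the ethyl member lies 6.0 kcal/mol below that of the methoxycarbonyl member. Beside that figure I note a second pair of barriers: the barrier in electronic energy above the separated molecules at B3LYP-D3(BJ)/def2-SVP in the gas phase for the methoxycarbonyl member, 14.7 kcal/mol, is higher than that for the ethyl member, 10.9 kcal/mol.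

Now the two transition states, one bond at a time. The bond orders are of Wiberg's kind, in the IAO basis, at B3LYP-D3(BJ)/def2-SVP. The varied group sits on C2. The next bond to ask about is C2-C1. The methoxycarbonyl member has lengths of 2.26 Å for C2-C1 and 2.19 Å for N9-C7 at the transition state of the methoxycarbonyl member, and the ethyl member has lengths of 2.25 Å for C2-C1 and 2.36 Å for N9-C7 at the transition state of the ethyl member. Set side by side, the two members are about the same in the C2-C1 distance and the mean share of their change in bond order that the two forming bonds have made, all at the transition state. The other new bond, N9-C7, starts at the terminal nitrogen, two bonds away from C2. N9-C7 at the transition state of the methoxycarbonyl member, 2.19 Å, is shorter than that bond at the transition state of the ethyl member, 2.36 Å.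

How evenly do the two bonds change? The synchronicity at the transition state of the methoxycarbonyl member, 0.96, is larger than that at the transition state of the ethyl member, 0.83. As for the place on the path, the transition state is early in both members. The step ends at the ring, `COC(=O)[C@H]1N=NC(COC(C)=O)=C1C` for the methoxycarbonyl member and `CC[C@H]1N=NC(COC(C)=O)=C1C` for the ethyl member. The reaction energy in electronic energy between the separate, relaxed molecules of the two sides at ωB97M-V/def2-TZVP//B3LYP-D3(BJ)/def2-SVP in the gas phase for the ethyl member, -62.3 kcal/mol, is lower than that for the methoxycarbonyl member, -50.6 kcal/mol.

Does the N9-C7 distance at the transition state go along with the barrier in this pair?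

In this pair the lower barrier in electronic energy above the separated molecules at ωB97M-V/def2-TZVP//B3LYP-D3(BJ)/def2-SVP in the gas phase goes with the longer N9-C7 distance at the transition state.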